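How high is the barrier of this step, and what does its transition state look like?

Begin with what the forecaster could see, and what it could not. It had the drawing of the step, the bonds that change, the level, the medium and the question. It had no number of the calculation. The drawing is this: `C[N:8](C)C.C/C=C/[CH2:6][Br:2]>>C/C=C/[CH2:6][N+:8](C)(C)C.[Br-:2]`. The step drawn here, read from left to right, is a Menshutkin reaction (an amine with an alkyl halide). Partner A is `C[N:8](C)C`, which bears N8, and partner B is `C/C=C/[CH2:6][Br:2]`, which bears Br2 and C6.

Read the drawing slowly. N8 carries three methyl groups. C6 is a methylene carbon that bears Br2 and stands next to the double bond. Two bonds change: N8-C6 forms and C6-Br2 breaks. Both partners are neutral as drawn, while the right side has a positive charge on N8 and a bromide anion.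

From there the forecaster reasoned that charge would arise from neutral partners, and it expected the polar medium to favour the transition state over the complex. The forecaster thought that attack at C6 from the far side of the bromine would be open. It expected the neighbouring double bond to overlap with the orbital developing at C6, and it reasoned that this would bring the barrier below that of a plain alkyl bromide. The forecaster judged partner A a good, compact nucleophile and bromide a good leaving group. On all of this the forecaster guessed one figure for the barrier above the complex.

For the geometry the forecaster pictured an arrangement around C6 opened up by the double bond, and it guessed a length for N8-C6 and one for C6-Br2 on that footing. It expected the stable ionic products to pull the transition state toward the reactants, and it reasoned that the need to separate charge would keep it near the middle. The forecaster concluded that the transition state would be central.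

Now to the calculation. The level is ωB97M-V/def2-TZVP//B3LYP-D3(BJ)/ma-def2-SVP (with p functions on hydrogen) in a conductor-like polarizable continuum model of acetonitrile and the energies are given in free energy (harmonic, 1 M), unless something else is named; a barrier is counted from the complex of the two partners; the geometries were optimised in that medium too. The path has a single stage. For the climb the calculation gives a barrier in free energy (harmonic, 1 M) above the complex of the two partners at ωB97M-V/def2-TZVP//B3LYP-D3(BJ)/ma-def2-SVP (with p functions on hydrogen) in a conductor-like polarizable continuum model of acetonitrile that comes to 12.2 kcal/mol. The blind forecast of 18.0 kcal/mol for the barrier in free energy (harmonic, 1 M) above the complex of the two partners at ωB97M-V/def2-TZVP//B3LYP-D3(BJ)/ma-def2-SVP (with p functions on hydrogen) in a conductor-like polarizable continuum model of acetonitrile was 5.8 kcal/mol too high. Across the whole path there stands a reaction energy of -22.6 kcal/mol in free energy (harmonic, 1 M) between the minima at the two ends of the path at ωB97M-V/def2-TZVP//B3LYP-D3(BJ)/ma-def2-SVP (with p functions on hydrogen) in a conductor-like polarizable continuum model of acetonitrile.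

Then the two bonds, one at a time. For the new bond the optimised structures have N8-C6 at 1.53 Å at the product end of the path and N8-C6 at 2.51 Å at the transition state. The forecast of 2.15 Å for N8-C6 was 0.36 Å too short. The breaking bond shows C6-Br2 at 2.03 Å at the reactant end of the path and C6-Br2 at 2.41 Å at the transition state. The forecast of 2.45 Å for C6-Br2 was 0.04 Å too long, which counts as a hit. The three reacting atoms make an angle N8-C6-Br2 of 160° at the transition state.

Next, the electrons. The bond orders are of Wiberg's kind, in the IAO basis and the charges are IAO charges, at B3LYP-D3(BJ)/ma-def2-SVP (with p functions on hydrogen). The calculation assigns a charge of -0.26 e on N8 at the reactant end of the path and a charge of -0.17 e on N8 at the transition state. For the bromine it has a charge of -0.18 e on Br2 at the reactant end of the path and a charge of -0.55 e on Br2 at the transition state. Counted by whole molecules, partner A has given up 0.17 e of charge at the transition state, and partner B has taken up 0.17 e of charge at the transition state.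

That leaves the look of the saddle point. The two changing bonds have an N8-C6 bond order of 0.16 at the transition state and a C6-Br2 bond order of 0.52. N8-C6 has made 17% of its change in bond order, and C6-Br2 has made 43% of its change in bond order. On average the two forming and breaking bonds stand at 30% of their change in bond order. The blind forecast that the transition state would be central does not hold: the transition state is early.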